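In `FC(F)(F)[C:4](=[O:6])[O:7][C@H:5]1CC[CH2:2]1>>FC(F)(F)[C:4]([OH:6])=[O:7].C1C[CH:2]=[CH:5]1`, the bond H2-O6 forms, and H2-C2 and C5-O7 break. As drawn, from left to right, this step is an ester pyrolysis (syn elimination of an acid from a carboxylic or carbonic ester). The reactant `[O:6]=[C:4]([O:7][CH:5]1CC[CH2:2]1)C(F)(F)F` is cyclobutyl trifluoroacetate. Its carbonyl carbon C4 carries the trifluoromethyl group, the doubly bonded oxygen O6 and the singly bonded oxygen O7, and O7 links C4 to the ring carbon C5. C5 belongs to a four-membered carbocycle and bears one hydrogen besides O7. Its ring neighbour C2 is a methylene carbon, with H2 as one of its two hydrogens. The product side holds two separate molecules: trifluoroacetic acid `[O:7]=[C:4]([OH:6])C(F)(F)F` and cyclobutene `[CH:2]1=[CH:5]CC1`. H2 leaves C2 and passes to O6. The acid separates from the ring at C5. In the acid, O6 is the hydroxyl oxygen and O7 the carbonyl oxygen: C4-O6 drops to a single bond and O7-C4 rises to a double bond. C2-C5 rises to a double bond, the alkene bond of cyclobutene, where C2 and C5 each carry one hydrogen. A reaction energy is the difference between the separate, relaxed molecules of the two sides; both levels are run on one set of geometries, from B3LYP-D3(BJ)/def2-SVP; the energies are electronic, in the gas phase. This step's reaction energy reads 27.9 kcal/mol at B3LYP-D3(BJ)/def2-SVP and 26.1 kcal/mol at ωB97M-V/def2-TZVP: a shift of -1.8 kcal/mol. In this class, with 220 steps counted, the median shift is -2.0 kcal/mol, with eight of ten between -3.3 kcal/mol and -0.9 kcal/mol; among those counted, this step lies inside that span. With a further step of this class in hand, the estimate of the reaction energy at ωB97M-V/def2-TZVP is the value at B3LYP-D3(BJ)/def2-SVP less 2.0 kcal/mol; the margin is 1.3 kcal/mol, as far as that span reaches from the median; such a margin covers the move from one level to the other and says nothing of the error left at the second. Worked on this step, 27.9 kcal/mol less 2.0 kcal/mol makes 25.9 kcal/mol; the calculation at ωB97M-V/def2-TZVP has 26.1 kcal/mol, a gap of 0.2 kcal/mol, inside the margin.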